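How high is the barrier to turning the amide in this molecule? Here is the drawing.

`Brc1cc(C(F)(F)F)[c:5]([cH:2]c1)[NH:3][C:1]([c:7]1cc(C(c2ccc(Cl)cc2)=O)cc(c1O)C)=[O:4]`

The moving part is C1-N3, the bond between the carbonyl carbon and the amide nitrogen. C1 is bonded to C7 of a phenol ring, whose hydroxyl group sits on the neighbouring ring carbon, with a methyl group and a chlorobenzoyl group further round. N3 is bonded to C5 of the other ring, which carries a trifluoromethyl group at an ortho position and a bromine opposite N3. The motion is a turn about the bond from carbon to nitrogen in an N-aryl amide. In the first minimum C5 stands on the side of O4, and in the second minimum H3 does. The figures below come from a single calculation. The source of both energies and geometries is OrbMol v2 (a neural network potential).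

The forecast came first, made with the structures, the kind of step and a remark on the starting form in hand, and with no number. The forecaster took C1-N3 for the partial double bond of a secondary anilide, with the phenol hydroxyl donating a strong hydrogen bond to O4 and holding that ring flat. Turning the bond, the forecaster reasoned, broke the overlap between the nitrogen lone pair and the carbonyl, a real cost in a plain secondary amide. Here the electron-poor ring competed for that lone pair, and the ortho trifluoromethyl group strained the start, which together pulled the cost down. The electron-rich acyl side and the hydrogen bond to O4, which weakened as resonance faded, were taken to push it back up a little, mistakenly in the case of the acyl side, since an electron-rich ring on the carbonyl lowers an amide's rotation barrier. The forecaster therefore settled on a barrier somewhat under that of a plain amide. At the saddle the forecaster pictured a pyramidal nitrogen and a C1-N3 stretched towards a single bond, held short of one by its attachment to unsaturated carbons.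

Now the calculation. Values are gas-phase electronic energy, measured from the starting minimum. The path climbs to a saddle point 9.5 kcal/mol above the start. The barrier is that of one initial conformer. The forecast of 17.0 kcal/mol for the barrier lay 7.5 kcal/mol too high. The end minus the start is 0.7 kcal/mol, too little to call one the lower. OrbMol v2 imitates ωB97M-V in def2-TZVPD.

Turn next to the geometry. C1-N3 runs from 1.36 Å through 1.44 Å at the transition state to 1.37 Å. The forecast of 1.44 Å for the axis at the transition state met the computed value. The dihedral angle O4-C1-N3-H3 runs from about 180° in the first minimum to 107° at the saddle point and to about 10° in the second minimum. The torsion O4-C1-N3-C5 is about 10° in the first minimum, -107° at the saddle and about -145° in the second minimum. At the transition state C5 and H3 straddle the carbonyl plane and lean away from O4. The total of the bond angles around N3 reads about 350° at the saddle, against 359° in the first minimum and 356° in the second minimum. N3-C5 turns as well on the way, and the twist about N3-C5 (zero when flat) reads about 30° at the transition state, against about 35° in the first minimum and about 35° in the second minimum. In the first minimum C1-C7 is 1.48 Å, at the saddle point 1.47 Å, in the second minimum 1.48 Å. At the saddle point C1-O4 is 1.22 Å; it is 1.23 Å in the first minimum and 1.23 Å in the second minimum. Only one of the two paths over the top was computed.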